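A hydrogen walking across one edge of a small ring: that is what the forecaster thought on seeing the structures. I start there too, with what is drawn.

The reactant is `C1OCC12[NH:2][CH2:7]2`. It holds a ring of three atoms: N2, C7 and a spiro carbon that also belongs to a four-membered ring with one oxygen. H7 sits on C7. The product is `C1OCC12[NH2+:2][CH-:7]2`. There the former H7 sits on N2. N2 now carries a formal positive charge and C7 a formal negative one. Two bonds change. C7-H7 breaks. N2-H7 forms. C7 and N2 are direct neighbours, so C7, H7 and N2 make a triangle at the transition state. Nothing outside the molecule takes part.

Now the forecast, step by step. The forecaster reasoned that the hydrogen would have to stand almost perpendicular to the bond between C7 and N2, with poor overlap to either atom. It reasoned that the short ring distance between the two atoms would force a very acute angle at H7. Both changing bonds should therefore be long and bent at the saddle point. On these grounds the forecaster expected a costly shift.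

Next the product side. The forecaster argued that the negative carbon would get only limited help from the positive nitrogen beside it. It thought that no group was present that could spread the negative charge. The four-membered ring was expected to give no help, and its oxygen was thought to be too remote to reach H7. The forecaster concluded that the product should lie above the reactant. From that it inferred that the transition state would look like the product, with the bond to carbon largely gone and the bond to nitrogen substantially made.

I commit to that picture and go to the calculation. Geometry comes before energy. The path starts with C7-H7 measuring 1.10 Å at the reactant end of the path. The calculation then places N2-H7 at 1.18 Å and C7-H7 at 1.38 Å at the transition state. At the far side it gives N2-H7 measuring 1.02 Å at the product end of the path. On the shape of the path, the path runs in one stage.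

How far have the bonds gone at the saddle point? One note on the terms: bond orders are Wiberg bond orders in the IAO basis and charges are IAO charges, at B3LYP-D3(BJ)/def2-SVP. The calculation gives a bond order of 0.51 for N2-H7 at the transition state and a bond order of 0.39 for C7-H7. As a mean, the two forming and breaking bonds have made 58% of their change in bond order on average.

Where does the charge sit? I look at C7. The calculation gives a charge of -0.18 e on C7 at the reactant end of the path and a charge of -0.36 e on C7 at the transition state. For the moving hydrogen it gives a charge of 0.14 e on H7 at the reactant end of the path and a charge of 0.27 e on H7 at the transition state.

Now the energies, and the convention for them: what follows is electronic energy at ωB97M-V/def2-TZVP on geometries from B3LYP-D3(BJ)/def2-SVP in the gas phase wherever nothing else is named, with each barrier counted from the minimum at the reactant end of the path. The calculation gives a 65.9 kcal/mol barrier in electronic energy above the minimum at the reactant end of the path at ωB97M-V/def2-TZVP//B3LYP-D3(BJ)/def2-SVP in the gas phase. For the whole step it gives a reaction energy of 49.7 kcal/mol in electronic energy between the minima at the two ends of the path at ωB97M-V/def2-TZVP//B3LYP-D3(BJ)/def2-SVP in the gas phase. I also check the other functionals, and on this one geometry the barrier in electronic energy above the minimum at the reactant end of the path in the gas phase comes to 67.0 kcal/mol at B3LYP-D3(BJ)/def2-SVP, 68.4 kcal/mol at M06-2X/def2-TZVP and 65.9 kcal/mol at ωB97M-V/def2-TZVP.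

Then the guesses, one at a time. On the height: the blind forecast of 70.0 kcal/mol for the barrier in electronic energy above the minimum at the reactant end of the path at ωB97M-V/def2-TZVP//B3LYP-D3(BJ)/def2-SVP in the gas phase came out 4.1 kcal/mol too high. On the new bond to nitrogen: the blind forecast of 1.30 Å for N2-H7 at the transition state came out 0.12 Å too long, which counts as a hit. On the old bond to carbon: the forecast of 1.42 Å for C7-H7 came out 0.04 Å too long, which counts as a hit. On the place of the saddle point along the path: the blind forecast that the transition state would be late does not hold: the saddle point is central.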